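`[BH3-:9][NH3+:7].C[C:8](C)=[N:4]c1cccnc1`

Two bonds to make, H7-N4 and H9-C8, and two to break, H7-N7 and B9-H9, all in one drawn step: `[BH3-:9][NH3+:7].C[C:8](C)=[N:4]c1cccnc1>>[BH2:9][NH2:7].C[CH:8](C)[NH:4]c1cccnc1`. As drawn, from left to right, this step is a transfer of two hydrogens from an amine borane to an imine. The amine borane `[BH3-:9][NH3+:7]` is built on two heavy atoms: B9 carries three hydrogens, H9 among them, and a formal minus charge; N7 carries three hydrogens, H7 among them, and a formal plus charge. The imine `C[C:8](C)=[N:4]c1cccnc1` has its double bond between C8 and N4. C8 bears two methyl groups. N4 bears a pyridine ring, a six-membered ring with one ring nitrogen, and one ring carbon stands between the point of attachment and that ring nitrogen. H9 passes from B9 to C8, and H7 passes from N7 to N4. The two hydrogens start on neighbouring atoms of one molecule and end on neighbouring atoms of the other. C8-N4 drops to a single bond. In `C[CH:8](C)[NH:4]c1cccnc1`, the new bonds give C8 a hydrogen and N4 a hydrogen. In `[BH2:9][NH2:7]`, B9 and N7 bear two hydrogens each and no formal charge. Gas phase, electronic energies, barriers from the separated molecules; the geometries come from B3LYP-D3(BJ)/def2-SVP. This step's barrier is 13.5 kcal/mol at B3LYP/def2-SVP and 5.6 kcal/mol at B3LYP-D3(BJ)/def2-SVP: it moves by -7.9 kcal/mol. Computed alike, 122 steps of its class show a median move of -7.3 kcal/mol; eight of ten are found in the span from -8.3 kcal/mol to -5.9 kcal/mol: this step lies inside that span. What carries over to a next step computed alike is the barrier at B3LYP/def2-SVP plus the class's median, with an allowance of 1.4 kcal/mol, as an estimate of the barrier at B3LYP-D3(BJ)/def2-SVP: of the steps counted, eight of ten or more bear that out. This step's own barriers, 13.5 kcal/mol at B3LYP/def2-SVP and 5.6 kcal/mol at B3LYP-D3(BJ)/def2-SVP, differ by 7.9 kcal/mol; the class's median added gives a sum of 6.2 kcal/mol, 0.6 kcal/mol away: within the allowance. The 122 steps counted include this step.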